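The forecaster thought first about which ends of these two molecules would meet. You can read them for yourself, with the labels on the reacting atoms: `COC(=O)C[N+:8](=[CH2:6])[O-:2].FC(F)(F)C[C:5]#[CH:3]>>COC(=O)C[N:8]1[CH2:6][C:5](CC(F)(F)F)=[CH:3][O:2]1`. As drawn, from left to right, this step is a 1,3-dipolar cycloaddition of a nitrone to an alkyne. To fix names, partner A is `[CH2:6]=[N+:8]([O-:2])CC(=O)OC`, which bears O2, C6 and N8, and partner B is `[CH:3]#[C:5]CC(F)(F)F`, which bears C3 and C5.

Take partner A to begin with. It holds a chain of three atoms, O2, N8 and C6, with a formal positive charge on N8 and a formal negative charge on O2. C6 is a bare methylene end, double-bonded to N8, and N8 also carries a methylene group bearing the methyl ester. Partner B has a triple bond between C5 and C3. C3 is the terminal carbon, and C5 bears the trifluoroethyl group. What must change? Two bonds form, C6-C5 and O2-C3, and they close a ring of five atoms. C6-N8 drops to a single bond. The triple bond C5-C3 is drawn as a double bond in the product.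

What would you write down for a barrier from the structures alone? The forecaster reasoned that a free-energy barrier should carry an added cost for bringing two molecules together. It thought the trifluoroethyl group would ease the barrier slightly against a plain alkyl group. It judged that the nitrone would be no especially activated partner. The forecaster inferred a single figure for the barrier from these points.

And the forming bonds? The forecaster reasoned that O2-C3 should be somewhat shorter than C6-C5 at the transition state, since C3 should be open to attack and O2 should be the more nucleophilic end of the nitrone. It expected C6-C5 to stand longer at the substituted carbon C5. Where on the path should the saddle point lie? The forecaster concluded that the transition state would be early, since both bonds should still be long and the alkyne should be only partly bent.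

Now turn to the calculation. The path has a single stage, and its saddle point has a single imaginary frequency of 401i cm-1. What does that mode do to the two contacts? C6-C5 makes up 61% of the stretching of the two forming bonds in the imaginary mode, while O2-C3 makes up 39% of the stretching of the two forming bonds in the imaginary mode.

How long are the contacts? Start with the carbon-carbon one: the optimised structure has C6-C5 measuring 2.23 Å at the transition state. The forecast of 2.32 Å for C6-C5 turned out 0.09 Å too long, which counts as a hit. The carbon-oxygen contact comes next, with O2-C3 measuring 2.11 Å. The forecast of 2.20 Å for O2-C3 turned out 0.09 Å too long, which counts as a hit. For scale, the finished ring has C6-C5 measuring 1.52 Å at the product end of the path and O2-C3 measuring 1.37 Å.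

Lengths are one yardstick, and here is the other: by bond order is meant the Wiberg bond order in the IAO basis, by charge the IAO charge, at B3LYP-D3(BJ)/def2-SVP. Take the two forming bonds: the bond order of C6-C5 at the transition state, 0.32, and that of O2-C3, 0.32, are about the same. Among the bonds already drawn you find C6-N8 with a bond order of 1.41 at the transition state, C5-C3 with a bond order of 2.50 and N8-O2 with a bond order of 1.24. How far have the new bonds come? C6-C5 has made 32% of its change in bond order, and O2-C3 has made 29% of its change in bond order. C6-C5 and O2-C3 are about equally far along at the transition state. On average the two forming bonds stand at 30% of their change in bond order at the transition state. On the look of the saddle point as a whole, the blind forecast that the transition state would be early holds: the saddle point is early.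

Has charge moved between the partners? Partner A has given up 0.04 e of charge at the transition state, and partner B has taken up 0.04 e of charge at the transition state. Look at the oxygen end: you have a charge of -0.50 e on O2 at the reactant end of the path, and then a charge of -0.42 e on O2 at the transition state. The carbon it meets has a charge of -0.21 e on C3 at the reactant end of the path, and then a charge of -0.15 e on C3 at the transition state.

That leaves the energies. For these, unless something else is named, barriers are counted from the separated molecules and given in free energy (harmonic, 1 atm), in the gas phase, at ωB97X-D/def2-TZVP//B3LYP-D3(BJ)/def2-SVP. Begin with the frontier orbitals. One pairing has a gap of 6.8 eV from the HOMO of partner A to the LUMO of partner B at B3LYP-D3(BJ)/def2-SVP. The other pairing has a gap of 7.0 eV from the HOMO of partner B to the LUMO of partner A at B3LYP-D3(BJ)/def2-SVP.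

What does it cost to bend the partners into shape? The electronic distortion energy of partner A at B3LYP-D3(BJ)/def2-SVP in the gas phase, 13.2 kcal/mol, is larger than that of partner B, 9.4 kcal/mol. Set against that bending, the calculation has an electronic interaction energy of -19.7 kcal/mol between the two distorted partners at the transition state at B3LYP-D3(BJ)/def2-SVP in the gas phase.

How does the whole step come out? The two sides are separated by a reaction energy of -33.2 kcal/mol at ωB97X-D/def2-TZVP//B3LYP-D3(BJ)/def2-SVP in the gas phase, in free energy (harmonic, 1 atm), between the separate, relaxed molecules of the two sides. And how high is the climb? In electronic energy you meet a 2.8 kcal/mol barrier at B3LYP-D3(BJ)/def2-SVP in the gas phase, in electronic energy, above the separated molecules. In free energy the calculation arrives at a 27.5 kcal/mol barrier at ωB97X-D/def2-TZVP//B3LYP-D3(BJ)/def2-SVP in the gas phase, in free energy (harmonic, 1 atm), above the separated molecules. The blind forecast of 22.0 kcal/mol for the barrier in free energy (harmonic, 1 atm) above the separated molecules at ωB97X-D/def2-TZVP//B3LYP-D3(BJ)/def2-SVP in the gas phase turned out 5.5 kcal/mol too low.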